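The reaction as drawn is `[CH:5]#[N+:2][NH-:4].C[C:6]#[C:8]C=O>>C[c:6]1[nH:4][n:2][cH:5][c:8]1C=O`. Start with what hangs on the reacting atoms. The partner `[CH:5]#[N+:2][NH-:4]` carries only hydrogens: one on C5 and one on N4, with N2 between them bearing none. The partner `C[C:6]#[C:8]C=O` has a methyl group on C6 and a formyl group on C8, and neither of these two carbons bears a hydrogen.

The step drawn here, read from left to right, is a 1,3-dipolar cycloaddition of a nitrile imine to an alkyne.

In the three-atom chain, C5 is joined to N2 by a triple bond and N2 is joined to N4 by a single bond. N2 has a formal plus charge and N4 a formal minus charge. The two ends of the chain are C5 and N4, and those are the atoms that reach out to the alkyne. On the alkyne, the reacting atoms are the two carbons of the triple bond, C6 and C8.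

Two new bonds form, and no bond breaks. The drawing also tells which end meets which carbon. C5-C8 forms, tying the carbon with the hydrogen to the carbon with the formyl group. N4-C6 forms, tying the nitrogen with the hydrogen to the carbon with the methyl group. C5-N2 drops to a double bond, and C8-C6 drops to a double bond as well. At the saddle point, C5, N2, N4, C6 and C8 form a ring of five atoms.

The product `C[c:6]1[nH:4][n:2][cH:5][c:8]1C=O` is a five-membered ring closed by the two new bonds, with two neighbouring nitrogens in it. C5 and N4 each keep their hydrogen, C6 keeps its methyl group, C8 keeps its formyl group, and neither formal charge remains.

In this class two molecules meet at the saddle point; level, geometries and harmonic frequencies: B3LYP-D3(BJ)/def2-SVP, gas phase; both barriers count from the separated molecules.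

Added here is the change in zero-point energy, the energy that a molecule's vibrations keep even at absolute zero.

In electronic energy 4.0 kcal/mol, with zero-point energy 5.4 kcal/mol: this reaction's correction comes to +1.4 kcal/mol.

In the 108 reactions counted for this class the median correction is +0.8 kcal/mol, four in five from +0.5 kcal/mol to +1.1 kcal/mol.

What to try on a further reaction of the class: add 0.8 kcal/mol, allow a margin of 0.3 kcal/mol; at least four cases in five stayed inside that.

4.0 kcal/mol plus 0.8 kcal/mol makes 4.8 kcal/mol; computed: 5.4 kcal/mol; the gap, 0.6 kcal/mol, lies outside the margin.

How often such an estimate holds was counted on some computed cases of the class; for further cases it may hold less often.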